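The ring to watch is the one of six atoms that the reacting atoms form at the transition state, endo in shape, in this step: `O=[S@:4]1[O:9][CH2:5][CH:2]=[CH:3][C@H:6]1c1ccc(Br)cc1>>O=[S:4]=[O:9].Brc1ccc(/[CH:6]=[CH:3]/[CH:2]=[CH2:5])cc1`. The step drawn here, read from left to right, is a retro-hetero-Diels-Alder loss of sulfur dioxide from a sultine to a diene.

Walk round the starting ring as drawn: S4, O9, C5, C2, C3, C6, and back to S4. That makes six ring atoms. S4 carries one further oxygen outside the ring, C6 carries the bromophenyl group, C5 is a methylene carbon, and C2 and C3 share the ring's double bond. Two bonds must break: C6-S4 and C5-O9. S4 leaves with both its oxygens as sulfur dioxide, and O9-S4 rises to a double bond. In the carbon chain that remains, C6-C3 rises to a double bond, C2-C5 rises to a double bond, and C3-C2 drops to a single bond.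

The saddle point and the minima on both sides were optimised at B3LYP-D3(BJ)/def2-SVP, and every other level here is a single point on those structures. How high is the barrier at each level? And what does the reaction energy come to at each?

Unless something else is named, an energy here is an electronic energy at B3LYP-D3(BJ)/def2-SVP in the gas phase, and a barrier is counted from the reactant at its lowest located minimum. At the geometry's own level, the calculation finds a barrier of 18.4 kcal/mol in electronic energy above the reactant at its lowest located minimum at B3LYP-D3(BJ)/def2-SVP in the gas phase. A single point on those structures gives a barrier of 24.0 kcal/mol in electronic energy above the reactant at its lowest located minimum at ωB97M-V/def2-TZVP//B3LYP-D3(BJ)/def2-SVP in the gas phase. The other single-point level gives a barrier of 22.3 kcal/mol in electronic energy above the reactant at its lowest located minimum at ωB97X-D/def2-TZVP//B3LYP-D3(BJ)/def2-SVP in the gas phase.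

Now for the two sides as separate molecules: the sultine on the left, sulfur dioxide and the diene on the right. The geometry's own level has a reaction energy in electronic energy between the separate, relaxed molecules of the two sides at B3LYP-D3(BJ)/def2-SVP in the gas phase that comes to 11.7 kcal/mol. The first single-point level has a reaction energy in electronic energy between the separate, relaxed molecules of the two sides at ωB97M-V/def2-TZVP//B3LYP-D3(BJ)/def2-SVP in the gas phase that comes to 6.3 kcal/mol. The second has a reaction energy in electronic energy between the separate, relaxed molecules of the two sides at ωB97X-D/def2-TZVP//B3LYP-D3(BJ)/def2-SVP in the gas phase that comes to 2.6 kcal/mol.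

How far does each single-point barrier stand from the barrier at the geometry's own level? Taking the levels in the same order, in electronic energy in the gas phase, the change from B3LYP-D3(BJ)/def2-SVP to ωB97M-V/def2-TZVP//B3LYP-D3(BJ)/def2-SVP raises the barrier, counted from the reactant at its lowest located minimum, by 5.6 kcal/mol. Then, in electronic energy in the gas phase, the change from B3LYP-D3(BJ)/def2-SVP to ωB97X-D/def2-TZVP//B3LYP-D3(BJ)/def2-SVP raises the barrier, counted from the reactant at its lowest located minimum, by 4.0 kcal/mol.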